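`CO[Si](OC)(OC)[C@:2]1(C)[CH:3]=[CH:4][CH2:8]1`

A: C2 carries a methyl group and a trimethoxysilyl group, and its neighbours in the ring are C3 and the methylene carbon C8; the reaction as drawn is `CO[Si](OC)(OC)[C@:2]1(C)[CH:3]=[CH:4][CH2:8]1>>CO[Si](OC)(OC)/[C:2](C)=[CH:3]\[CH:4]=[CH2:8]`.

B: What exactly is on the left?

A: A ring of four carbons, C2, C3, C4 and C8, with a double bond between C3 and C4. C2 bears no hydrogen, C3 and C4 bear one each, and C8 bears two.

B: And on the right?

A: An open chain of those four carbons with two double bonds. The ring is gone, so one ring bond has to break.

B: Which one?

A: C2-C8 breaks. The chain then runs C2, C3, C4, C8, with C2 and C8 as its two ends.

B: Does any new bond form between atoms that were apart?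

A: None does. The other three ring bonds stay in place and change their order: C2-C3 rises to a double bond, C4-C8 rises to a double bond, and C3-C4 drops to a single bond.

B: Where do the groups on C2 end up?

A: Both stay on C2. As drawn, the trimethoxysilyl group stands cis to C4 across the C2-C3 double bond, and the methyl group stands trans to C4.

B: And the hydrogens and the methoxy groups?

A: C8 keeps both its hydrogens and is the methylene end of the diene, while C3 and C4 keep theirs. The three methoxy groups stay on the silicon, and no bond to the silicon changes.

B: How high is the climb from the ring to the open chain?

A: Each number in a solvent rests on single points at the gas-phase geometries, in electronic energy at B3LYP-D3(BJ)/def2-SVP, and is set against the gas phase; the barrier is counted from the minimum at the reactant end of the path; up to 0.5 kcal/mol counts as about the same. The ring opening comes with a barrier of 27.5 kcal/mol in the gas phase.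

B: In acetonitrile the conductor-like model lowers the barrier by 0.2 kcal/mol and SMD raises it by 0.2 kcal/mol: both count as about the same as in the gas phase.

A: In toluene the conductor-like model lowers the barrier by 0.1 kcal/mol and SMD raises it by 0.4 kcal/mol: both count as about the same as in the gas phase.

B: Between the two solvents in the conductor-like model the barrier differs by 0.1 kcal/mol, which counts as about the same.

A: The charges are IAO charges. The labelled atoms are C2, which bears the methyl and trimethoxysilyl groups, the ring carbons C3 and C4, and the methylene carbon C8; C2-C8 breaks, C2-C3 and C4-C8 rise to double bonds, and C3-C4 drops to a single bond.

B: At the transition state the labelled atoms bear about as much charge, signs aside, as at the reactant end of the path. Take 100 steps computed alike whose labelled atoms bear about as much charge, signs aside, at the transition state: acetonitrile in the conductor-like model lowers the barrier in 51 of them, leaves it about the same in 33 and raises it in 16; this step is among the 33 with about the same barrier; in SMD acetonitrile leaves this step's barrier about the same.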